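A forecaster working blind saw the structures, the bonds that change, the level and the medium; it saw no number of the calculation. The reaction as drawn is `C1CC1[N+:2](=[CH2:6])[O-:7].FC(F)(F)C[C:1]#[CH:4]>>FC(F)(F)C[C:1]1=[CH:4][CH2:6][N:2](C2CC2)[O:7]1`. The step drawn here, read from left to right, is a 1,3-dipolar cycloaddition of a nitrone to an alkyne. Partner A is `[CH2:6]=[N+:2]([O-:7])C1CC1`, which bears N2, C6 and O7, and partner B is `[CH:4]#[C:1]CC(F)(F)F`, which bears C1 and C4. N2 carries a cyclopropyl ring, and C6 is a methylene end with two hydrogens. In partner A, N2 bears the formal positive charge and O7 the formal negative charge. C1 carries a methylene group that is bound to the trifluoromethyl group, while C4 carries one hydrogen. C6-C4 and O7-C1 are the two bonds that form, and they close a five-membered ring that also holds N2.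

The forecaster reasoned that the trifluoromethyl group would withdraw electrons only weakly across its methylene link, and that it would lower the alkyne orbitals a little. The cyclopropyl ring on N2 should act as a mild donor and should raise the occupied orbital of partner A slightly. The forecaster judged that both effects would help the addition only modestly. The forecaster guessed a figure for the barrier from these two effects. The forecaster expected a moderately exothermic step, and it concluded that the transition state would be early, with both new bonds still long. The forecaster pictured the carbon-carbon bond as the more advanced of the two. C6 and C4 should both be open to approach, and the forecaster supposed that the carbon end of partner A should pair well with the electron-poorer end of the alkyne, probably mistakenly, since the nucleophilic end of a nitrone is the oxygen. The carbon-oxygen bond to the substituted C1 should lag, and the forecaster guessed one length for each new bond on that picture.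

The calculation now takes over. The path runs in one stage, and the saddle point carries a single imaginary frequency of 411i cm-1. Between the two carbons that join, the saddle point has C6-C4 at 2.14 Å at the transition state. The forecast of 2.20 Å for C6-C4 proved 0.06 Å too long, which counts as a hit. Across the other gap, the same structure has O7-C1 at 2.17 Å. The forecast of 2.32 Å for O7-C1 proved 0.15 Å too long, which counts as a hit. The finished ring has C6-C4 at 1.51 Å at the product end of the path and O7-C1 at 1.37 Å.

Bond orders give a second view of the saddle point, for which the charges are IAO charges and the bond orders are of Wiberg's kind, in the IAO basis, at B3LYP-D3(BJ)/def2-SVP. The structure has C6-C4 with a bond order of 0.37 at the transition state and O7-C1 with a bond order of 0.28. The bonds already present in the partners stand at C6-N2 with a bond order of 1.38, C4-C1 with a bond order of 2.49 and N2-O7 with a bond order of 1.23. C6-C4 stands at 37% of its change in bond order, and O7-C1 stands at 27% of its change in bond order. The two forming bonds have made 32% of their change in bond order on average, and the structure has a synchronicity of 0.84 at the transition state. Now the position of the saddle point on the path. The blind forecast that the transition state would be early holds: this is an early transition state.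

The frontier orbitals of the two partners are a separate matter: the calculation places the HOMO of partner A at -6.1 eV at B3LYP-D3(BJ)/def2-SVP and the LUMO of partner A at -0.7 eV at B3LYP-D3(BJ)/def2-SVP. Partner B has the HOMO of partner B at -7.9 eV at B3LYP-D3(BJ)/def2-SVP and the LUMO of partner B at 0.5 eV at B3LYP-D3(BJ)/def2-SVP. The gap from the HOMO of partner B to the LUMO of partner A at B3LYP-D3(BJ)/def2-SVP, 7.2 eV, is larger than the gap from the HOMO of partner A to the LUMO of partner B at B3LYP-D3(BJ)/def2-SVP, 6.6 eV.

With the geometry in hand, the energies can enter: unless something else is named, an energy here is an electronic energy at M06-2X/def2-TZVP on geometries from B3LYP-D3(BJ)/def2-SVP in the gas phase and a barrier is counted from the separated molecules. Over the whole step, the calculation arrives at a reaction energy of -50.2 kcal/mol at M06-2X/def2-TZVP//B3LYP-D3(BJ)/def2-SVP in the gas phase, in electronic energy, between the separate, relaxed molecules of the two sides. Shaping the partners for the saddle point has its price. The electronic distortion energy of partner A at B3LYP-D3(BJ)/def2-SVP in the gas phase, 12.0 kcal/mol, is larger than that of partner B, 9.8 kcal/mol. Against that price stands an electronic interaction energy of -15.0 kcal/mol between the two distorted partners at the transition state at B3LYP-D3(BJ)/def2-SVP in the gas phase.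

Last comes the height of the climb. One set of structures, the saddle point and the minima on both sides as optimised at B3LYP-D3(BJ)/def2-SVP, gives a barrier in electronic energy above the separated molecules in the gas phase of 6.7 kcal/mol at B3LYP-D3(BJ)/def2-SVP, 12.3 kcal/mol at B3LYP/6-31G(d), 10.8 kcal/mol at B3LYP-D3(BJ)/def2-TZVP, 13.0 kcal/mol at ωB97X-D/def2-TZVP and 12.6 kcal/mol at M06-2X/def2-TZVP. The blind forecast of 17.5 kcal/mol for the barrier in electronic energy above the separated molecules at M06-2X/def2-TZVP//B3LYP-D3(BJ)/def2-SVP in the gas phase proved 4.9 kcal/mol too high.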